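The bonds first, on this step: `[Au+:1]<-1(<-[C:4](c2cn(c(nc2[NH2:3])=O)[C@H]2[C@@H]([C@@H]([C@@H]([C@@H](CO)O2)O)C#N)O)#[C:5]1C)<-[P:2](C)(C)c1ccccc1>>[Au:1]([C:4]1c2cn(c(nc2[NH2+:3][C:5]=1C)=O)[C@@H]1O[C@@H]([C@H]([C@@H](C#N)[C@H]1O)O)CO)<-[P:2](C)(c1ccccc1)C`. By the drawing, C5-N3 forms, and Au1-C5 breaks. Both energies and geometries were taken from OrbMol v2, a neural network potential. Take the metal next, as it is the easiest thing to read off the drawing. In the starting complex Au1 holds dimethylphenylphosphine, and the same gold holds the alkyne carbons C4 and C5 side-on. The alkyne carries a methyl group on C5, and C4 sits on a six-membered ring with two ring nitrogens and a carbonyl. The neighbouring ring carbon carries the amino nitrogen N3. One ring nitrogen carries a six-membered sugar ring with a ring oxygen, a nitrile, two hydroxyl groups and a hydroxymethyl group, and that sugar comes through the drawing unchanged, as do the phenyl and the methyl groups on P2. What happens here is the attack of an ortho heteroatom on an aryl alkyne bound to gold. In the final drawing, N3, C5 and C4 belong to a new five-membered ring fused to the first ring, N3 carries two hydrogens, and the metal has only P2 and C4 as partners. The system holds a single positive charge overall, and no counterion was included.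

The drawing leaves some things open. How far apart do N3 and C5 stand at the saddle point, and how far has gold left C5 by then? C5-N3 moves from 2.24 Å at the saddle to 1.52 Å at the end. Au1-C5 is 2.28 Å at the start, 2.85 Å in the transition state and 3.10 Å at the end. Does gold settle onto C4 as it lets go of C5? At the start Au1-C4 is 2.30 Å, at the saddle point 2.10 Å, at the end 2.07 Å. The angle Au1-C4-C5 is 74° at the start, 113° in the transition structure and 130° at the end. What happens to the alkyne itself? At the start C4-C5 is 1.23 Å, at the transition state 1.27 Å, at the end 1.34 Å. And does the phosphine stay in place on the metal? Au1-P2 is 2.30 Å at the start, 2.30 Å in the transition state and 2.31 Å at the end. At the transition state the angle P2-Au1-C4 is 173°, at the end 175°.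

What does all this cost, and where does the end lie against the start? OrbMol v2 imitates ωB97M-V/def2-TZVPD; a small network trained at this level on similar steps corrected the electronic energies. Zero-point energy is left out of the electronic energies. The scale is gas-phase electronic energy, from the starting form. The step takes a climb of 20.6 kcal/mol to the saddle point. The barrier is that of a single starting conformer. Counted from the start, the final form is 1.7 kcal/mol higher.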